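`C[C@]1(C(F)(F)F)C[C@@H:4]2[CH:5]=[N:1][C@@:7]1(C)[N:2]=[N:6]2>>C[C@]1(C(F)(F)F)C[CH:4]=[CH:5][N:1]=[C:7]1C.[N:6]#[N:2]`

`CC1(C)C[C@H:4]2[CH:5]=[N:1][C@:7]1(C)[N:2]=[N:6]2>>CC1(C)C[CH:4]=[CH:5][N:1]=[C:7]1C.[N:6]#[N:2]`

The pair shown is made of two reactions of a single class: each time, from left to right as drawn, a retro-Diels-Alder loss of dinitrogen from the bridged adduct of an azine and an alkene or allene.

Same in both reactions: the left-hand side is one bridged bicycle with C4 and C7 as bridgeheads. Three bridges join them: C5 and N1, double-bonded to each other; N2 and N6, also double-bonded to each other; and two unlabelled carbons, a methylene attached to C4 and a quaternary carbon attached to C7. The right-hand side is two molecules in both members. One is dinitrogen, made of N2 and N6. The other is a six-membered ring with one nitrogen in it.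

The bond changes are identical for the two members. C7-N2 breaks, and N6-C4 breaks. C7-N1 rises to a double bond, and C4-C5 rises to a double bond. C5-N1 drops to a single bond. N2-N6 rises to a triple bond.

Now the one change of group. The quaternary carbon carries a methyl group plus the varied group: a trifluoromethyl group in the trifluoromethyl member, another methyl group in the methyl member. On the left-hand side, that carbon is bonded directly to C7, so the varied group sits next to an atom whose bonds change. On the right-hand side it stands on that same carbon, still bonded to C7.

Which member has the lower, that is the more negative, reaction energy is said only for differences above 1.0 kcal/mol; the same structures, those optimised in the gas phase, are used in both media; for both members the reaction energy is taken between the separate, relaxed molecules of the two sides, right-hand side less left-hand side; the level B3LYP-D3(BJ)/def2-SVP and electronic energy are common to the four reaction energies.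

In the gas phase the reaction energy of the trifluoromethyl member is -34.5 kcal/mol and that of the methyl member -31.9 kcal/mol: the trifluoromethyl member is lower in reaction energy by 2.6 kcal/mol.

The trifluoromethyl member's reaction energy in a conductor-like polarizable continuum model of toluene amounts to -32.8 kcal/mol, the methyl member's to -30.6 kcal/mol; the two differ by 2.2 kcal/mol, with the trifluoromethyl member the lower.

Run the methyl member's reaction forwards and the trifluoromethyl member's backwards, on paper: the energy of that exchange is the methyl member's reaction energy less the trifluoromethyl member's.

Putting the conductor-like model of toluene in place of the gas phase shifts the trifluoromethyl member's reaction energy by +1.7 kcal/mol and the methyl member's by +1.3 kcal/mol; the difference between the two changes by 0.4 kcal/mol, from +2.6 kcal/mol to +2.2 kcal/mol.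

In this class, where 416 pairs of 385 reactions are counted, a pair's difference changes by a median of 0.2 kcal/mol, against 1.3 kcal/mol for a reaction energy alone, both as sizes; in eight pairs out of ten the change is 0.4 kcal/mol or less; ranking is possible in the gas phase for 191 pairs: in the conductor-like model of toluene the ranking comes out the same in 179, opposite in none, too close to call in 12; this pair was itself counted for the class.

On a further pair from this class, the difference in the conductor-like model of toluene can be put equal to the one in the gas phase, a rule that is off by 0.4 kcal/mol or less eight times out of ten; the lower member stays the lower in 179 of 191 pairs that can be ranked; for a single reaction energy the median shift is 1.3 kcal/mol: at least twice a difference's 0.2 kcal/mol; the counts compare one setting with the other and give no verdict on the continuum model.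

Carried over unchanged, this pair's difference would be off by 0.4 kcal/mol, within the 0.4 kcal/mol allowed; the trifluoromethyl member stays the lower member, in the gas phase and in the conductor-like model of toluene.

How often such an estimate holds was counted on some computed cases of the class; for further cases it may hold less often.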